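Notes to self on one step, as drawn: `O=C(O)/[CH:8]=[CH:6]/c1cnc2ccc(O[C@@H](C)c3c(cccc3Cl)Cl)cc2c1C1CC1.o1[cH:4][cH:3][cH:5][cH:1]1>>O=C([C@@H:8]1[C@H:6]([C@H:4]2O[C@@H:1]1[CH:5]=[CH:3]2)c1c(c2cc(O[C@@H](C)c3c(cccc3Cl)Cl)ccc2nc1)C1CC1)O`

The forecaster thought the furan would be a poor diene because the step would sacrifice the stabilisation of its ring. The forecaster reasoned that the acid group would lower the acceptor orbital of the alkene and polarise it. That should make C6 the more electrophilic end and favour earlier bonding between C6 and C4. The forecaster expected the quinoline ring on C6 and its cyclopropyl neighbour to work against that. The aryl group should also stabilise charge or radical character at C6, which would keep C6-C4 from running far ahead. It reasoned that these influences would partly cancel. The forecaster pictured C6-C4 slightly shorter than C8-C1 at the saddle point, and it expected both to lie in the usual range for this kind of step. The forecaster argued that the aryl group would make this alkene less reactive than a simple acrylate because conjugation would be lost at the transition state. It inferred a single value for the barrier from these costs.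

Back to the drawing. In the substrate C6 and C8 are the two alkene carbons: C6 carries the quinoline ring and C8 carries the carboxylic acid. In the furan the ring oxygen sits between C4 and C1, and C3 and C5 are the two ring carbons between those. The dichlorophenyl ether arm and the cyclopropyl group carry no changing bond. Two bonds form, C6-C4 and C8-C1, so a new ring closes. C6-C8 falls to a single bond, C4-C3 and C5-C1 drop to single bonds, and C3-C5 turns into a double bond. In the product the oxygen bridges C4 and C1.

The reaction is a Diels-Alder reaction.

The neural network potential OrbMol v2 supplied both energies and geometries. The potential mimics ωB97M-V/def2-TZVPD. Geometries and energies both include a correction from a small network taught on like steps at the potential's target DFT level. Barriers count from the complex of the two partners, as gas-phase electronic energy. Bond orders (Wiberg) and charges were computed with GFN2-xTB.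

How far have the bonds come at the transition state? The transition state has C6-C4 with a bond order of 0.39 at the saddle point and C8-C1 with a bond order of 0.34. The old alkene appears as C6-C8 with a bond order of 1.38. The former furan ring shows C4-C3 with a bond order of 1.29, C3-C5 with a bond order of 1.56 and C5-C1 with a bond order of 1.30.

What about the energy of the step as a whole? The two sides differ by an energy of reaction of -3.0 kcal/mol from the first minimum to the last. The optimised product has C6-C4 measuring 1.57 Å at the path's end and C8-C1 at 1.56 Å in the path's last minimum.

Now the height of the transition state. The calculation arrives at an activation barrier of 26.9 kcal/mol. The blind forecast of 26.0 kcal/mol for the barrier turned out 0.9 kcal/mol too low. A single arrangement and conformer of the partners was followed, and a lower one may exist.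

Next, the geometry of the saddle point. The optimised structure shows C6-C4 at 2.08 Å at the saddle point. The guess of 2.16 Å for C6-C4 ended up 0.08 Å too long. On the other new bond, the computed structure has C8-C1 at 2.13 Å at the saddle. The forecast of 2.26 Å for C8-C1 ended up 0.13 Å too long. The carbonyl group on the alkene lies under the diene (endo), and the other approach is not told here.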